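Notes to self on a pair that differs in one group. Read the drawn structures first. The methyl member is `C[CH2:6][O:7]N[CH:4]=[O:2]>>C[CH2:6][O:2][C@@H:4]1N[O:7]1`, the hydroxy member is `O[CH2:6][O:7]N[CH:4]=[O:2]>>O[CH2:6][O:2][CH:4]1N[O:7]1`. In both reactants C6 is a methylene carbon bonded to O7, O7 is bonded to nitrogen, nitrogen is bonded to the formyl carbon C4, and C4 carries the carbonyl oxygen O2. The varied group sits directly on C6, an atom that is itself part of two of the changing bonds.

What has to change between reactant and product: C6-O7 breaks, C6-O2 forms, and C4-O7 forms, which gives a three-membered ring of C4, nitrogen and O7. The reacting atoms C4, O2, C6 and O7 make a ring of four at the saddle point.

The forecaster pictured C6 at the saddle point as a roughly planar carbon with a positive share, caught between the two oxygens. It reasoned that a group on C6 able to feed electron density into that carbon should stabilise the saddle point against the reactant. A methyl group was expected to do this only weakly. The forecaster argued that the lone pairs of the hydroxy oxygen would do it far better, giving C6 something of an oxygen-stabilised cation character. It thought that contacts of the hydroxy hydrogen inside the reactant might trim the advantage, but that they should not erase it.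

Conventions before any energy: barriers are counted from the reactant as the data set optimised it on its own; unless something else is named they are given in electronic energy, in the gas phase, at B3LYP-D3/TZVP. The energies are the RGD1 data set's own, at B3LYP-D3/TZVP; the set assigned each saddle point to its reaction with a trained classifier and reports no path followed from any of them at a DFT level; bond orders and charges are ours, at B3LYP-D3(BJ)/def2-SVP on the data set's geometries.

On which member has the advantage: the blind forecast that the hydroxy member would have the lower barrier holds: the barrier in electronic energy at B3LYP-D3/TZVP in the gas phase (above the reactant as the data set optimised it on its own) for the methyl member, 86.5 kcal/mol, is higher than that for the hydroxy member, 76.8 kcal/mol. The calculation gives the difference directly: the barrier in electronic energy at B3LYP-D3/TZVP in the gas phase (above the reactant as the data set optimised it on its own) of the hydroxy member lies 9.7 kcal/mol below that of the methyl member. On the size of the gap: the blind forecast of 3.0 kcal/mol for the gap by which the hydroxy member would lie below the other, both barriers taken in electronic energy at B3LYP-D3/TZVP in the gas phase (above the reactant as the data set optimised it on its own), came out 6.7 kcal/mol too small.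

Now the two saddle points, bond by bond. For everything on how far a bond has changed, the bond orders are of Wiberg's kind, in the IAO basis, at B3LYP-D3(BJ)/def2-SVP on the data set's geometries.

The group stands on C6. The bond to ask about at the top of the list is C6-O7. The calculation gives this: the share of its change in bond order that C6-O7 has made at the transition state of the methyl member, 65%, is smaller than that at the transition state of the hydroxy member, 82%. Next the other bond at C6, namely C6-O2: the two members are about the same in the C6-O2 distance and the share of its change in bond order that C6-O2 has made, all at the transition state. Inside each member, at the transition state of the methyl member, C6-O7 is further along than C6-O2, and at the transition state of the hydroxy member, C6-O2 is less advanced than C6-O7.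

Then the ring closure at C4-O7, one atom removed from the varied group. Here the calculation finds that the share of its change in bond order that C4-O7 has made at the transition state of the hydroxy member, 82%, is larger than that at the transition state of the methyl member, 76%. Within the hydroxy member, at the transition state of the hydroxy member, C6-O7 and C4-O7 are about equally far along.

The product side, for completeness: the reaction energy in electronic energy at B3LYP-D3/TZVP in the gas phase (between the molecules of the two sides, each as the data set optimised it on its own) for the methyl member, 27.7 kcal/mol, is higher than that for the hydroxy member, 25.6 kcal/mol.

For the lengths, the calculation gives C4-O7 at 1.51 Å and C6-O2 at 2.29 Å and C6-O7 at 2.19 Å at the transition state of the methyl member, and next to it C4-O7 at 1.48 Å and C6-O2 at 2.28 Å and C6-O7 at 2.41 Å at the transition state of the hydroxy member.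

Which distance at the transition state goes with the barrier in this pair?

In this pair the lower barrier in electronic energy at B3LYP-D3/TZVP in the gas phase goes with the longer C6-O7 distance at the transition state.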